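`N#CC[C:7](=[CH2:6])[N-:1][N+:8]#[C:4]c1ccccc1`

A phenyl ring on C4 and a cyanomethyl group on C7 are what the chain of reacting atoms carries in `N#CC[C:7](=[CH2:6])[N-:1][N+:8]#[C:4]c1ccccc1>>N#CC[C:7]1=[N:1][N:8]=[C:4](c2ccccc2)[CH2:6]1`. The step drawn here, read from left to right, is a 1,5-electrocyclisation of an N-vinyl nitrile imine.

How are the atoms of the reactant `[CH2:6]=[C:7](CC#N)[N-:1][N+:8]#[C:4]c1ccccc1` joined? The reacting chain runs C6, C7, N1, N8, C4. C6 is a methylene end, doubly bonded to C7. C7 also bears the cyanomethyl group and has a single bond to N1. N1 carries a formal negative charge and N8 a formal positive charge. N8 is triply bonded to C4, and C4 bears the phenyl ring at the other end of the chain. C4 and C6 have no bond between them in the reactant.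

Which bonds change as drawn? One bond forms: C4-C6, between the two ends of the chain. C7-C6 drops to a single bond. N1-C7 rises to a double bond. C4-N8, triple in the reactant, is a double bond in the product. No bond breaks, and the bond between the two nitrogens is single on both sides of the arrow. The cyano group and the phenyl ring are untouched as drawn.

What is new in the product `N#CC[C:7]1=[N:1][N:8]=[C:4](c2ccccc2)[CH2:6]1`? It has a five-membered ring with its two nitrogens adjacent, and it carries no formal charges. The methylene carbon C6 now stands in the ring between C4 and C7.

Counted from the reactant at its lowest located minimum: electronic energies, gas phase, geometries from B3LYP-D3(BJ)/def2-SVP throughout.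

18.2 kcal/mol at B3LYP-D3(BJ)/def2-SVP, 14.7 kcal/mol at ωB97M-V/def2-TZVP: this step's barrier moves by -3.5 kcal/mol between the two. Its class, 52 steps computed alike, has a median of -3.2 kcal/mol for that change, with eight of ten from -4.3 kcal/mol to -2.9 kcal/mol: this step lies inside that span. The barrier at B3LYP-D3(BJ)/def2-SVP with the class's median added came within 1.1 kcal/mol of the barrier at ωB97M-V/def2-TZVP in eight of ten or more of these steps: allow for as much on a next step of the class. For this step the sum is 15.0 kcal/mol and the barrier at ωB97M-V/def2-TZVP 14.7 kcal/mol: 0.3 kcal/mol apart, within the allowance; taken as it is, the barrier at B3LYP-D3(BJ)/def2-SVP misses that at ωB97M-V/def2-TZVP by 3.5 kcal/mol; this step is itself among the 52 steps counted.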